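Notes to self, starting at the reactant end of the path, where no bond has started to change: `[CH:1]#[N+:3][CH2-:7].COc1cccc([C:8]#[CH:2])c1>>COc1cccc([C:8]2=[CH:2][CH:1]=[N:3][CH2:7]2)c1`.

As drawn, from left to right, this step is a 1,3-dipolar cycloaddition of a nitrile ylide to an alkyne.

Two molecules sit at this end. The left-hand one is the nitrile ylide, a chain of three heavy atoms: C1, N3, C7. C1 carries one hydrogen and is drawn with a triple bond to N3. N3 has no hydrogen and carries the formal positive charge. C7 is a methylene end, with two hydrogens, and it carries the formal negative charge. This molecule has no substituent at all beyond those three hydrogens.

The right-hand molecule is a terminal alkyne. C2 is the end carbon, with one hydrogen. C8 is the inner alkyne carbon, with no hydrogen, and it is joined directly to a benzene ring. That ring has a methoxy group meta to the alkyne: one ring carbon stands between the carbon bearing the alkyne and the carbon bearing the oxygen. The methoxy group is attached to neither C2 nor C8 directly.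

Now the labels across the arrow. C1-C2 forms and C7-C8 forms. These are the two new bonds, both between carbons, and they tie the two ends of the ylide to the two alkyne carbons: hydrogen-bearing C1 to hydrogen-bearing C2, and methylene C7 to aryl-bearing C8. No bond is drawn as breaking, and every atom of both molecules reappears in the product. C2-C8 drops to a double bond. N3-C7 is drawn single on both sides of the arrow. The formal charges on N3 and C7 are gone in the drawn product, where N3 is neutral with a double bond to C1.

The product is one molecule with a five-membered ring of four carbons and one nitrogen. Walking round it by labels: C8, C2, C1, N3, C7, back to C8. C7 is still a methylene, now in the ring between N3 and C8. C1 and C2 each keep their one hydrogen. The methoxyphenyl group on C8 is the one substituent on the new ring.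

At B3LYP-D3(BJ)/def2-SVP in the gas phase: electronic energies, counted from the complex of the two partners; a bond's progress is the share made of its change in Wiberg bond order between the path's two ends.

The step has a barrier of 10.1 kcal/mol and a reaction energy of -89.6 kcal/mol.

At the saddle point C1-C2 measures 2.34 Å (bond order 0.26) and C7-C8 measures 2.55 Å (bond order 0.18).

On the mean the two forming bonds have come 20% of their way at the saddle point; the 94 steps of its class computed alike show a median of 18%, eight of ten between 15% and 20%: this step lies at the upper edge of that span, within a point of its end.

Halved at the median of their reaction energies, -88.7 kcal/mol, these steps show a median of 17% at the saddle points of the more downhill half and of 19% in the other half: in this class the bonds have come less far at the saddle points of the more downhill steps; this step is of the more downhill half.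

Three classes computed alike, in the order of their median reaction energies, each with that median and with the median of how far the bonds have come at its saddle points: this step's own class, 94 steps: -88.7 kcal/mol, 18%; 166 steps of the kind a transfer of two hydrogens from an amine borane to a carbonyl group: -16.4 kcal/mol, 38%; 138 steps of the kind a [1,5]-sigmatropic shift of an acyl group around a cyclopentadiene ring: -1.4 kcal/mol, 50%.

In this step's class the bonds have come within 3 points of the class's median in eight of ten or more of the steps: so much to allow for on a next step of the class; less far the more downhill that next step is.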